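Read the drawing with me, group by group: `C[C-:8]=[N+:3]=[C:5](C)O.C[CH3:7]>>C/[C:8](=[N:3]/[CH:5](C)O)[CH2:7]C`. On the left, C8 carries a methyl group and a formal negative charge, and C5 carries a methyl group and a hydroxyl group. N3 stands between them, formally positive and double-bonded to each. The steps classed with this one are steps that start from two molecules, taken from a public data set and computed anew; they share one pattern of bonds with it: a carbon-carbon bond forms, a carbon-hydrogen bond forms, a carbon-hydrogen bond breaks and a carbon-nitrogen double bond becomes a single bond. In the steps of one class the same bonds change and the same ones share an atom; the members have at most 10 non-hydrogen atoms.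

What is the partner molecule? It is ethane, `C[CH3:7]`, and its carbon C7 carries a methyl group and three hydrogens, one of them named H7. Neither C5 nor C8 bears a hydrogen in the drawing. Which bonds change? C7-H7 breaks. C7-C8 forms, the new carbon-carbon bond. C5-H7 forms, the new carbon-hydrogen bond, and C5-N3 drops to a single bond. What do the reacting atoms bear in the product, `C[CH2:7]/[C:8](C)=[N:3]\[CH:5](C)O`? C8 now bears an ethyl group beside its methyl group, and C5 bears the former H7 beside its methyl and hydroxyl groups. The formal charges on C8 and N3 are gone, and you are looking at an imine.

Counted from the separated molecules: electronic energies, gas phase, geometries from B3LYP-D3(BJ)/def2-SVP throughout. From B3LYP/def2-SVP to B3LYP-D3(BJ)/def2-SVP this step's barrier goes from 43.0 kcal/mol to 37.6 kcal/mol: by -5.4 kcal/mol. In its class, 78 steps computed alike, the same change comes to -5.6 kcal/mol in the median and to between -7.5 kcal/mol and -4.2 kcal/mol in eight of ten: this step lies inside that span. The rule to carry over to a next step of this class computed alike: barrier at B3LYP/def2-SVP plus the class's median gives the barrier at B3LYP-D3(BJ)/def2-SVP, within 1.9 kcal/mol for eight of ten or more of the steps counted. This step's own barriers, 43.0 kcal/mol at B3LYP/def2-SVP and 37.6 kcal/mol at B3LYP-D3(BJ)/def2-SVP, differ by 5.4 kcal/mol; the class's median added gives a sum of 37.4 kcal/mol, 0.2 kcal/mol away: within the allowance. This step is one of the 78 steps counted.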